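In the reaction `CN1[CH2:8][C:3](c2ccc([N+](=O)[O-])cc2)=[C:9](C)[CH2:4]1>>Cn1[cH:8][c:3](-c2ccc([N+](=O)[O-])cc2)[c:9](C)[cH:4]1.[H][H]`, groups sit on or next to every reacting carbon. C3 bears a phenyl ring with a nitro group para to C3, and C9 bears a methyl group. C3 and C9 are joined by the double bond of the reactant's nitrogen ring. That ring has five atoms: the nitrogen, C8, C3, C9 and C4. C8 and C4 are methylene carbons, each with two hydrogens, and both are bonded to the nitrogen, which carries a methyl group of its own. C8 stands next to the aryl-bearing C3 and C4 next to the methyl-bearing C9, so the two methylene ends are different.

H8 is one of the hydrogens on C8, and H4 is one of those on C4. Two bonds break, H8-C8 and C4-H4, and one forms, H8-H4, which gives the hydrogen molecule of the product side. C8 and C4 each keep one hydrogen, and the ring is drawn as a pyrrole. Written with localised bonds, C8-C3 rises to a double bond, C9-C4 rises to a double bond and C3-C9 drops to a single bond. The nitro group, the phenyl ring and both methyl groups take no part in the bond changes as drawn.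

The drawings fix which bonds change; they fix neither the height of the barrier nor the course of events along the path. How high is the barrier of this step?

Energies are electronic, at B3LYP-D3(BJ)/def2-SVP; the barrier is counted from the minimum at the reactant end of the path; each number in a solvent rests on single points at the gas-phase geometries and is set against the gas phase; 0.5 kcal/mol or less counts as about the same. The calculation assigns this step a barrier of 45.3 kcal/mol in the gas phase. On one side of the saddle point stands the ring with its two methylene ends, on the other the pyrrole and the hydrogen molecule. The conductor-like model lowers the barrier by 1.0 kcal/mol in acetonitrile and lowers it by 0.5 kcal/mol in toluene: the second counts as about the same as in the gas phase. SMD lowers the barrier by 0.7 kcal/mol in acetonitrile and lowers it by 0.1 kcal/mol in toluene: the second counts as about the same as in the gas phase. The conductor-like model and SMD lie within 0.5 kcal/mol of each other in the barrier, for each solvent. Charges are IAO charges. The named atoms are the ring carbons C8, C3, C9 and C4 and the hydrogens H8 and H4, and at them H8-C8 and C4-H4 break, H8-H4 forms, C8-C3 and C9-C4 rise to double bonds and C3-C9 drops to a single bond. At the transition state the named atoms bear 0.23 e less charge, signs aside, than at the reactant end of the path. Take 100 steps computed alike whose named atoms bear over 0.10 e less charge, signs aside, at the transition state: acetonitrile in the conductor-like model lowers the barrier in 31 of them, leaves it about the same in 35 and raises it in 34; this step is among the 31 with the lower barrier; in SMD acetonitrile lowers this step's barrier.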